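`N[c:2]1o[nH:9][c:4](=[O:1])[cH:6]1`

One group differs between our two rings: the group on C2 is amino in `Nc1cc(=O)[nH]o1` and hydrogen in `O=c1cco[nH]1`. Everything else on the board stays as drawn. Let us write out the step of the amino member in full: `N[c:2]1o[nH:9][c:4](=[O:1])[cH:6]1>>N[C:2]1([CH:6]=[C:4]=[O:1])O[NH:9]1`. We read it from left to right. The ring has five atoms, and N9 sits between the ring oxygen and C4. In the step N9-C2 forms and N9-C4 breaks, and the product carries a three-membered ring of C2, N9 and that oxygen, with C6, C4 and O1 as a chain on C2. The hydrogen member makes the same bond changes on the same labels. The group we changed stands on C2, an atom that gains a bond in this step, and it stays there in the product.

We have three questions on the board. How high is the barrier with each group on C2? How far has each of the two changing bonds at N9 come at the transition state? And where does each step end?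

We begin with our convention: barriers are counted from the minimum at the reactant end of the path; unless something else is named they are given in electronic energy, in the gas phase, at ωB97M-V/def2-TZVP//B3LYP-D3(BJ)/def2-SVP. Taking the barrier now, in the calculation going from the hydrogen member to the amino member lowers the barrier in electronic energy above the minimum at the reactant end of the path at ωB97M-V/def2-TZVP//B3LYP-D3(BJ)/def2-SVP in the gas phase by 16.4 kcal/mol, from 83.2 kcal/mol to 66.8 kcal/mol.

Next we look at the two transition states, and we fix our yardstick: bond orders are Wiberg bond orders in the IAO basis, at B3LYP-D3(BJ)/def2-SVP. The changed group stands on C2. The bond to take up now is N9-C2, the new bond that reaches that atom. How far has it come in each member? At the computed saddle points, the share of its change in bond order that N9-C2 has made at the transition state of the hydrogen member, 52%, is larger than that at the transition state of the amino member, 44%.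

Then we take N9-C4, the bond that breaks. How far has this one come? Here the calculation has it that the share of its change in bond order that N9-C4 has made at the transition state of the hydrogen member, 39%, is smaller than that at the transition state of the amino member, 77%. Within the amino member we can set the two bonds against each other: at the transition state of the amino member, N9-C4 is further along than N9-C2.

How evenly do the two bonds change? The synchronicity at the transition state of the hydrogen member, 0.87, is larger than that at the transition state of the amino member, 0.72. Taking the two bonds as a pair, the mean share of their change in bond order that the two forming and breaking bonds have made at the transition state of the amino member, 60%, is larger than that at the transition state of the hydrogen member, 45%. Where does each transition state stand on the path? The transition state of the amino member is late, and the transition state of the hydrogen member is central.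

Where does each step end? For the two products, the reaction energy in electronic energy between the minima at the two ends of the path at ωB97M-V/def2-TZVP//B3LYP-D3(BJ)/def2-SVP in the gas phase for the amino member, 42.8 kcal/mol, is higher than that for the hydrogen member, 39.3 kcal/mol.

Does the share of its change in bond order made by N9-C4 go along with the barrier in this pair?

In this pair the lower barrier in electronic energy above the minimum at the reactant end of the path at ωB97M-V/def2-TZVP//B3LYP-D3(BJ)/def2-SVP in the gas phase goes with the larger share of its change in bond order that N9-C4 has made at the transition state.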